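Start at the reactant end of the path, with the molecule exactly as drawn. Here is the reaction: `N#C[C@H:2]1[C:5](=O)[CH:3]=[C:1]1c1ccccn1>>N#C/[CH:2]=[C:1](\c1ccccn1)[CH:3]=[C:5]=O`. What do you have on the left? A four-membered ring of four carbons, running C2, C5, C3, C1 and back to C2. C5 carries the carbonyl oxygen. C2 bears a hydrogen and the cyano group. C3 bears a hydrogen and is joined by a double bond to C1. C1 bears the pyridine ring, linked through the ring carbon next to the nitrogen.

Now read the right side. The four-membered ring is gone, and you have an open chain. C2 carries the cyano group and is double-bonded to C1. C1 carries the pyridine ring and is joined to C3 by a single bond. C3 is double-bonded to C5, and C5 is double-bonded to the oxygen.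

As drawn, from left to right, this step is an electrocyclic ring opening of a cyclobutenone to a vinylketene.

What has to change to get from left to right? Compare the two drawings bond by bond. C5-C2 breaks, and it is the one bond lost. C5-C3 rises to a double bond. C1-C2 rises to a double bond. C3-C1 drops to a single bond. No new bond forms between atoms that were apart, and the cyano group and the pyridine ring stand as drawn on both sides.

That leaves you four bonds to watch and three questions to carry along the path. Where does the transition state lie? How high is it? In how many stages do the bonds change?

Two conventions, and then we walk. The level is B3LYP-D3(BJ)/def2-SVP in the gas phase and the energies are given in electronic energy, unless something else is named; a barrier is counted from the minimum at the reactant end of the path. Also, by bond order is meant the Wiberg bond order in the IAO basis.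

The bond to keep your eye on is C5-C2, the link between the carbonyl carbon and the carbon with the cyano group. Our next stop lies on the climb, and what you look at there is the length of that bond and its bond order. 51% into the stretch of the path in which the bonds change, the electronic energy at B3LYP-D3(BJ)/def2-SVP in the gas phase stands at 16.4 kcal/mol above the minimum at the reactant end of the path; C5-C2 is 2.06 Å long (bond order 0.48).

Where does this bond pass the middle of its change? C5-C2 reaches half of its change at 53% of the stretch of the path in which the bonds change.

Next comes the saddle point itself. Where does it stand on this stretch? The transition state comes at 58% of that stretch, and judged by how far the bond changes have come, the transition state is central.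

How high is it? The path has a barrier of 17.0 kcal/mol in electronic energy above the minimum at the reactant end of the path at B3LYP-D3(BJ)/def2-SVP in the gas phase. Beside that goes a barrier of 21.2 kcal/mol in electronic energy above the minimum at the reactant end of the path at ωB97M-V/def2-TZVP//B3LYP-D3(BJ)/def2-SVP in the gas phase.

And the stages? Along the path the bonds change in one stage.

Past the saddle point, stay with the same bond. Our final stop lies close to the far edge of the stretch, and you look again at length and bond order. 98% into the stretch of the path in which the bonds change, the electronic energy at B3LYP-D3(BJ)/def2-SVP in the gas phase stands at 7.2 kcal/mol above the minimum at the reactant end of the path; C5-C2 is 2.47 Å long (bond order 0.09). The point at 98% of that stretch is not the path's end: its energy stands 14.4 kcal/mol above the minimum at the product end of the path. The calculation finds a reaction energy in electronic energy between the minima at the two ends of the path at B3LYP-D3(BJ)/def2-SVP in the gas phase that comes to -7.2 kcal/mol.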